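Let us put on the board what we have: `C1CC1[N+:7](=[CH2:9])[O-:6].Clc1ccc([C:8]#[CH:3])cc1>>Clc1ccc([C:8]2=[CH:3][O:6][N:7](C3CC3)[CH2:9]2)cc1`. We read the groups off the drawing. N7 holds a cyclopropyl ring, the oxygen O6 and the methylene end C9, and it bears the formal plus charge while O6 bears the formal minus. On the other molecule, C8 holds a chlorophenyl ring with the chlorine para to the alkyne, and C3 holds one hydrogen. Two bonds form, C9-C8 and O6-C3, and a five-membered ring closes. C9-N7 drops to a single bond, and C8-C3 drops to a double bond.

As drawn, from left to right, this step is a 1,3-dipolar cycloaddition of a nitrone to an alkyne.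

Before any number, the forecaster reasoned that the alkyne would be a poor partner for the dipole, and it thought the two new bonds would form at uneven distances. It expected the chlorine to help a little by lowering the alkyne's orbital energies. It expected the cyclopropyl group to assist mildly by giving electron density to nitrogen. The forecaster concluded that the barrier should sit above the range of nitrone additions to alkenes. The forecaster reasoned that exchanging the triple bond and the carbon-nitrogen double bond for one ring double bond and two new sigma bonds should be exothermic. It expected the release to exceed that of alkenes, with a weak alkyne pi system and a ring double bond conjugated to the aryl ring.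

Now we need a convention. For what comes next, unless something else is named, an energy here is an electronic energy at ωB97M-V/def2-TZVP on geometries from B3LYP-D3(BJ)/def2-SVP in the gas phase and a barrier is counted from the separated molecules. The calculation gives a 14.6 kcal/mol barrier above the separated molecules, in electronic energy at ωB97M-V/def2-TZVP//B3LYP-D3(BJ)/def2-SVP in the gas phase. The blind forecast of 16.0 kcal/mol for the barrier in electronic energy above the separated molecules at ωB97M-V/def2-TZVP//B3LYP-D3(BJ)/def2-SVP in the gas phase came out 1.4 kcal/mol too high, which counts as a hit.

We keep this saddle point and walk up the kinds of energy. The first rung holds a 15.6 kcal/mol barrier above the separated molecules, in electronic energy with zero-point energy at ωB97M-V/def2-TZVP//B3LYP-D3(BJ)/def2-SVP in the gas phase. The next rung holds a 15.3 kcal/mol barrier above the separated molecules, in enthalpy at ωB97M-V/def2-TZVP//B3LYP-D3(BJ)/def2-SVP in the gas phase. Then comes a 26.3 kcal/mol barrier above the separated molecules, in free energy (harmonic, 1 atm) at ωB97M-V/def2-TZVP//B3LYP-D3(BJ)/def2-SVP in the gas phase.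

The treatment of low modes after Grimme gives each vibration an entropy between that of a harmonic oscillator and that of a free rotor, the softer the vibration the closer to the rotor, while zero-point energy and enthalpy stay harmonic. With that treatment we write a 28.2 kcal/mol barrier above the separated molecules, in free energy (low modes after Grimme, 1 atm) at ωB97M-V/def2-TZVP//B3LYP-D3(BJ)/def2-SVP in the gas phase. A switch of standard state leaves us with a 24.4 kcal/mol barrier above the separated molecules, in free energy (harmonic, 1 M) at ωB97M-V/def2-TZVP//B3LYP-D3(BJ)/def2-SVP in the gas phase and a 26.3 kcal/mol barrier above the separated molecules, in free energy (low modes after Grimme, 1 M) at ωB97M-V/def2-TZVP//B3LYP-D3(BJ)/def2-SVP in the gas phase.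

Now the level of theory. Keeping the structures of the saddle point and of the minima on both sides as B3LYP-D3(BJ)/def2-SVP gave them, the barrier in electronic energy above the separated molecules in the gas phase is 10.4 kcal/mol at B3LYP-D3(BJ)/def2-SVP, 14.5 kcal/mol at B3LYP-D3(BJ)/def2-TZVP, 12.0 kcal/mol at M06-2X/6-31G(d), 12.1 kcal/mol at PBE0-D3(BJ)/def2-TZVP and 14.6 kcal/mol at ωB97M-V/def2-TZVP. Going through them one at a time, from B3LYP-D3(BJ)/def2-SVP to B3LYP-D3(BJ)/def2-TZVP//B3LYP-D3(BJ)/def2-SVP the barrier, counted from the separated molecules, rises by 4.1 kcal/mol; both barriers are in electronic energy in the gas phase. Next to that, from B3LYP-D3(BJ)/def2-SVP to M06-2X/6-31G(d)//B3LYP-D3(BJ)/def2-SVP the barrier, counted from the separated molecules, rises by 1.6 kcal/mol; both barriers are in electronic energy in the gas phase. Finally, from B3LYP-D3(BJ)/def2-SVP to PBE0-D3(BJ)/def2-TZVP//B3LYP-D3(BJ)/def2-SVP the barrier, counted from the separated molecules, rises by 1.7 kcal/mol; both barriers are in electronic energy in the gas phase.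

We turn to where the step leads. The step has a -42.5 kcal/mol reaction energy between the minima at the two ends of the path, in electronic energy at ωB97M-V/def2-TZVP//B3LYP-D3(BJ)/def2-SVP in the gas phase. We also have a -41.2 kcal/mol reaction energy between the minima at the two ends of the path, in electronic energy at B3LYP-D3(BJ)/def2-SVP in the gas phase. The calculation adds a -50.6 kcal/mol reaction energy between the separate, relaxed molecules of the two sides, in electronic energy at ωB97M-V/def2-TZVP//B3LYP-D3(BJ)/def2-SVP in the gas phase. The blind forecast of -40.0 kcal/mol for the reaction energy in electronic energy between the separate, relaxed molecules of the two sides at ωB97M-V/def2-TZVP//B3LYP-D3(BJ)/def2-SVP in the gas phase came out 10.6 kcal/mol too high.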